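The diene `FC(F)(F)/[CH:4]=[CH:1]/[CH:5]=[CH2:8]` carries a trifluoromethyl group on C4, and its other end, C8, is a bare methylene end. This diene is the same in both reactions. The aldehyde partner is either `Fc1ccc(C[CH:9]=[O:7])cc1`, the 4-fluorophenyl member, or `CN(C)C(=O)C[CH:9]=[O:7]`, the dimethylcarbamoyl member. The reaction as drawn for the 4-fluorophenyl member is `FC(F)(F)/[CH:4]=[CH:1]/[CH:5]=[CH2:8].Fc1ccc(C[CH:9]=[O:7])cc1>>Fc1ccc(C[C@@H:9]2[CH2:8][CH:5]=[CH:1][C@H:4](C(F)(F)F)[O:7]2)cc1`, and the dimethylcarbamoyl member is drawn in the same way as `FC(F)(F)/[CH:4]=[CH:1]/[CH:5]=[CH2:8].CN(C)C(=O)C[CH:9]=[O:7]>>CN(C)C(=O)C[C@H:9]1[CH2:8][CH:5]=[CH:1][C@@H:4](C(F)(F)F)[O:7]1`. In each case C8-C9 forms and C4-O7 forms, and a six-membered ring closes with one oxygen in it. C9-O7, C4-C1 and C5-C8 drop to single bonds, and C5-C1 rises to a double bond.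

Where does the one change sit? In both aldehydes the carbonyl carbon C9 carries a methylene carbon, and the varied group hangs on that methylene. The group therefore stands on a neighbour of a reacting atom, and none of its own bonds form or break.

Which member should have the lower barrier? The forecaster reasoned that the aldehyde would act mainly as the electrophilic partner. The forecaster argued that the amide carbonyl would pull on C9 through the intervening methylene, whereas the 4-fluorophenyl ring should stay mostly neutral. That pull should make the forming C8-C9 bond easier to start. The forecaster expected the dimethylcarbamoyl member to have the lower barrier. The forecaster judged that the intervening methylene would damp the difference.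

The level is ωB97M-V/def2-TZVP//B3LYP-D3(BJ)/def2-SVP in the gas phase, the energies are given in electronic energy and a barrier is counted from the separated molecules, unless something else is named. The blind forecast that the dimethylcarbamoyl member would have the lower barrier holds: the barrier in electronic energy above the separated molecules at ωB97M-V/def2-TZVP//B3LYP-D3(BJ)/def2-SVP in the gas phase for the 4-fluorophenyl member, 25.2 kcal/mol, is higher than that for the dimethylcarbamoyl member, 23.5 kcal/mol.

How wide is the gap between the two? Counted member against member, the barrier in electronic energy above the separated molecules at ωB97M-V/def2-TZVP//B3LYP-D3(BJ)/def2-SVP in the gas phase of the 4-fluorophenyl member lies 1.7 kcal/mol above that of the dimethylcarbamoyl member. On the size of this gap, the blind forecast of 1.5 kcal/mol for the gap by which the dimethylcarbamoyl member would lie below the other, both barriers taken in electronic energy above the separated molecules at ωB97M-V/def2-TZVP//B3LYP-D3(BJ)/def2-SVP in the gas phase, came out 0.2 kcal/mol too small, which counts as a hit.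

What happens at the reacting atoms themselves? For each member the reacting atoms form a ring of six atoms at the transition state, in the endo shape. The varied group stands one atom away from C9. The bonds to ask about are C8-C9 and then C4-O7. Bond orders are Wiberg bond orders in the IAO basis and charges are IAO charges, at B3LYP-D3(BJ)/def2-SVP. C8-C9 is further along than C4-O7 at the transition state of the dimethylcarbamoyl member. Across the two members, the two members are about the same in the mean share of their change in bond order that the two forming bonds have made, the charge on C8, the charge on C4, the charge on C9, the charge on O7 and the synchronicity, all at the transition state. Along the path, the transition state is central in both members.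

Where does the step end? With the ring closed, the reaction energy in electronic energy between the separate, relaxed molecules of the two sides at ωB97M-V/def2-TZVP//B3LYP-D3(BJ)/def2-SVP in the gas phase for the dimethylcarbamoyl member, -29.5 kcal/mol, and that for the 4-fluorophenyl member, -29.0 kcal/mol, are about the same.

How do the barriers look on the geometry's own footing? Set beside the first pair, the barrier in electronic energy above the separated molecules at B3LYP-D3(BJ)/def2-SVP in the gas phase for the 4-fluorophenyl member, 17.8 kcal/mol, is higher than that for the dimethylcarbamoyl member, 15.9 kcal/mol.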